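On the board we have `C[C:8](C[C:1](=O)[O:7]N)=[O:9]>>C[C@@:8]1([O:7]N)C[C:1](=O)[O:9]1`. Of the bonds that form or break, which has come furthest at the transition state: the ester bond between the acyl carbon and the oxygen that bears the amino group, or one of the two new carbon-oxygen bonds? As drawn, the open chain holds a methyl ketone and an aminooxy ester, joined through one methylene group, and the product is a four-membered lactone ring. C8-O7 forms, C1-O9 forms, C1-O7 breaks.

Reactant end of the path, transition state, product end: in that order, the Wiberg orders (IAO basis, at B3LYP-D3(BJ)/def2-SVP) of the bonds that change: C8-O7 0.01, 0.61, 0.99; C1-O9 0.02, 0.30, 1.05; C1-O7 1.08, 0.36, 0.01; C8-O9 1.89, 1.27, 0.84.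

C1-O7 is the ester bond between the acyl carbon and the aminooxy oxygen, C1-O9 the bond that closes the lactone ring from the ketone oxygen, and in the calculation of the bonds that form or break, C1-O7, which breaks, has come furthest at the transition state, 67% of its change in bond order, and C1-O9, which forms, least, 27%. The synchronicity at the transition state is 0.76: it is counted only over the bonds that form or break (C8-O7, C1-O9 and C1-O7), not over those that only change their order, and 1 would mean that all of them have gone through the same share of their change in bond order.

Again reactant end, transition state, product end of the path: the labelled atoms' IAO charges, at B3LYP-D3(BJ)/def2-SVP, in e: C8 0.39, 0.43, 0.42; O9 -0.39, -0.57, -0.39; C1 0.52, 0.52, 0.53; O7 -0.26, -0.32, -0.31.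

O9 is the ketone oxygen of the chain, next to the carbon with the methyl group, and it becomes the ring oxygen of the lactone; we see that O9 is more negative at the transition state than at either end of the path: by 0.18 e than at the reactant end, by 0.18 e than at the product end. Taken together, the labelled atoms bear more charge, whatever its sign, at the transition state than at either end of the path. Added up over the changing bonds that end at one atom, the Wiberg orders at the reactant end of the path, at the transition state and at the product end come to: O9 (C1-O9 and C8-O9): 1.91, 1.57, 1.89, lowest at the transition state. Of every 100 labelled atoms, in the steps computed for this set as this one was, that have two or more changing bonds and are more negative at the transition state than at either end of the path, the sum of these bonds' orders is lowest at the transition state, by 0.10 or more against both ends, in 95, neither lowest nor highest by that much in 5, and highest in 0; O9 is one of the 95 with the lowest sum at the transition state.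

For this shift of the aminooxy group between the two carbonyl carbons, through a ring of four reacting atoms, the calculation gives a barrier of 60.9 kcal/mol in electronic energy above the minimum at the reactant end of the path at ωB97M-V/def2-TZVP//B3LYP-D3(BJ)/def2-SVP in the gas phase.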